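Notes to self, reading this step from the structures. Start with the ring in `N#CC/[CH:4]=[CH:7]\[CH2:3][O:1][C:8]#[N:9]>>N#CC[C@@H:4]([CH:7]=[CH2:3])[N:9]=[C:8]=[O:1]`. At the saddle point the reacting atoms form a ring of six atoms: O1, C3, C7, C4, N9 and C8.

Now the drawing, left to right. On the left, O1 is bonded to C3 and to C8, and C8 carries N9 by a triple bond. C3 is joined to C7, and C7 to C4 by a double bond. C4 also bears the cyanomethyl group, which comes through the step with its own bonds as drawn. N9-C4 forms and O1-C3 breaks. C8-O1 rises to a double bond. N9-C8, triple on the left, is a double bond on the right. C3-C7 rises to a double bond, and C7-C4 drops to a single bond. On the right, then, C4 holds the nitrogen of an isocyanate group, and C7 and C3 make a vinyl group.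

The step drawn here, read from left to right, is a [3,3]-sigmatropic rearrangement of an allylic cyanate or thiocyanate to an isocyanate or isothiocyanate.

The saddle point and the minima on both sides were optimised at B3LYP-D3(BJ)/def2-SVP, in gas phase. Every other level here is a single point on those geometries. Open questions for these notes: how high is the barrier at the geometry's own level? By how much does the number shift at each other level? What happens to the reaction energy from one level to the next?

The convention for everything below: energies are given in electronic energy at B3LYP-D3(BJ)/def2-SVP in the gas phase, unless something else is named, and a barrier is counted from the reactant at its lowest located minimum.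

Shifts come before the barriers, one level at a time. From B3LYP-D3(BJ)/def2-SVP to B3LYP/6-31G(d)//B3LYP-D3(BJ)/def2-SVP the barrier, counted from the reactant at its lowest located minimum, moves by 0.6 kcal/mol, which counts as about the same; both barriers are in electronic energy in the gas phase.

The second stop is a different functional on the basis set of the geometry's own level. From B3LYP-D3(BJ)/def2-SVP to ωB97X-D/def2-SVP//B3LYP-D3(BJ)/def2-SVP the barrier, counted from the reactant at its lowest located minimum, rises by 6.3 kcal/mol; both barriers are in electronic energy in the gas phase.

The third stop keeps that second functional and changes the basis set. From B3LYP-D3(BJ)/def2-SVP to ωB97X-D/def2-TZVP//B3LYP-D3(BJ)/def2-SVP the barrier, counted from the reactant at its lowest located minimum, rises by 3.8 kcal/mol; both barriers are in electronic energy in the gas phase.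

Now the barriers themselves, in the same order, starting from home. The step has a barrier of 15.6 kcal/mol at B3LYP-D3(BJ)/def2-SVP in the gas phase, in electronic energy, above the reactant at its lowest located minimum. Next in line comes a barrier of 15.0 kcal/mol at B3LYP/6-31G(d)//B3LYP-D3(BJ)/def2-SVP in the gas phase, in electronic energy, above the reactant at its lowest located minimum. The third entry is a barrier of 21.9 kcal/mol at ωB97X-D/def2-SVP//B3LYP-D3(BJ)/def2-SVP in the gas phase, in electronic energy, above the reactant at its lowest located minimum. The list closes with a barrier of 19.4 kcal/mol at ωB97X-D/def2-TZVP//B3LYP-D3(BJ)/def2-SVP in the gas phase, in electronic energy, above the reactant at its lowest located minimum.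

The other end of the path needs its own paragraph: the product `C=C[C@H](CC#N)N=C=O` set against the reactant `N#CC/C=C\COC#N`. What does each level give for that pair? The list opens with a -31.3 kcal/mol reaction energy at B3LYP-D3(BJ)/def2-SVP in the gas phase, in electronic energy, between the reactant and the product, each at its lowest located minimum. Next in line comes a -29.3 kcal/mol reaction energy at B3LYP/6-31G(d)//B3LYP-D3(BJ)/def2-SVP in the gas phase, in electronic energy, between the reactant and the product, each at its lowest located minimum. The third entry is a -32.3 kcal/mol reaction energy at ωB97X-D/def2-SVP//B3LYP-D3(BJ)/def2-SVP in the gas phase, in electronic energy, between the reactant and the product, each at its lowest located minimum. The list closes with a -30.5 kcal/mol reaction energy at ωB97X-D/def2-TZVP//B3LYP-D3(BJ)/def2-SVP in the gas phase, in electronic energy, between the reactant and the product, each at its lowest located minimum.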